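How high is the barrier when a copper boryl complex meets a terminal alkene that carries a xanthine group? The step starts at a carbene copper boryl alkene complex and ends at a copper alkyl: `[Cu:4]<-1(<-[CH:1](Cn2c(c3c(n(C)c2=O)nc(-c2ccccc2)n3C)=O)=[CH2:2]1)(<-[C:3]1N(C)C(=C(C)N1C)C)[B:5]1OCCO1>>[Cu:4]([C@H:1](Cn1c(n(c2c(n(C)c(n2)-c2ccccc2)c1=O)C)=O)[CH2:2][B:5]1OCCO1)<-[C:3]1N(C(C)=C(C)N1C)C`. The ligands of Cu4 at the start include a tetramethyl imidazolylidene carbene and a boryl group. The alkene C1-C2 also sits side-on on Cu4, and C1 carries the xanthine group through a methylene while C2 is its terminal carbon. The step is an insertion of an alkene into a copper-boron bond that leaves copper on the inner carbon. By the drawing, C2-B5 forms, and Cu4-B5 and Cu4-C2 break. After the step C1 is a stereocentre bearing Cu4, the methylene and C2, and the boryl ring hangs from the terminal carbon. The drawing set the direction of addition, the calculation did not find it, and the direction that puts Cu4 on C2 is not part of this account. No other reactive group of the molecule was tried. The source of the energies and geometries is a neural network potential, OrbMol v2; OrbMol v2 approximates ωB97M-V/def2-TZVPD, and a small network trained at that level on like steps corrected both geometries and energies. All three points were treated with paired spins, as a singlet.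

The forecaster saw the structures, the type of step, the method and a remark on the start, but no number. The forecaster took the carbene for a compact, strong donor that kept copper electron-rich and stayed a spectator, and it judged the boryl group a powerful donor whose boron kept an empty orbital only partly filled by the ring oxygens. It reasoned that the terminal alkene sat only weakly on copper, with little back-donation into an unactivated double bond, and that the xanthine group lay away from the metal. It expected boron to reach for the unhindered terminal C2 while copper slid onto the substituted C1, the empty boron orbital taking up density from the alkene as the Cu4-B5 bond shifted towards C2. It judged the saddle point fairly early in a strongly downhill step, yet it counted a cost for bending the triangular start and for rotating the alkene into the plane of the boryl group, with a further slight drag from the alkyl substituent compared with ethene, and it settled on a low barrier. It reasoned that a carbon-boron sigma bond and a copper-alkyl bond replaced a pi bond and a copper-boron bond, which made the step clearly exothermic, perhaps helped by a carbonyl contact or a beta-boryl interaction with copper. It expected the Cu4-B5 bond to stretch only modestly at the saddle point.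

Barriers are counted from the starting form, in gas-phase electronic energy. The computation gives a 12.4 kcal/mol barrier. The path started from one initial conformer. The guess for the barrier, 11.5 kcal/mol, turned out 0.9 kcal/mol too low. The step ends 17.1 kcal/mol below its start. The guess for end minus start, -26.0 kcal/mol, lay 8.9 kcal/mol too low. Zero-point energy is left out of the electronic energies. Before the step Cu4-B5 is 2.04 Å, at the transition state 2.09 Å. For Cu4-B5 in the transition state the forecast was 2.17 Å, 0.08 Å too long. Before the step Cu4-C2 is 2.03 Å, at the transition state 2.03 Å, after the step 2.99 Å. After the step C2-B5 is 1.56 Å. The saddle-point length of C2-B5 is left out, as the method fixes it less well. At the transition state C1-C2 reads 1.49 Å; it is 1.39 Å before the step and 1.56 Å after the step. At the saddle point Cu4-C1 reads 2.01 Å; it is 2.11 Å before the step and 1.96 Å after the step. The carbene stays on Cu4 through the step. At the transition state Cu4-C3 stands at 1.91 Å; it is 1.98 Å before the step and 1.93 Å after the step.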